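To the forecaster, the structures first showed a row of three nitrogen atoms facing an alkene. The step as drawn is `CC(=O)[N-:8]/[N+:2](C)=[N:9]/C(F)F.C[CH:4]=[CH2:1]>>CC(=O)[N:8]1[N:2](C)[N:9](C(F)F)[CH2:1][C@@H:4]1C`. The step drawn here, read from left to right, is a 1,3-dipolar cycloaddition of an azimine to an alkene. Partner A is `CC(=O)[N-:8]/[N+:2](C)=[N:9]/C(F)F`, which bears N2, N8 and N9, and partner B is `[CH2:1]=[CH:4]C`, which bears C1 and C4. In partner A, N8 bears the acetyl group and the formal negative charge, N2 bears a methyl group and the formal positive charge, and N9 bears the difluoromethyl group. In partner B, C1 is the methylene end and C4 carries the methyl group. Two new bonds form, N9-C1 and N8-C4, so a five-membered ring closes that holds all three nitrogen atoms and both alkene carbons. The N9-N2 bond and the C1-C4 bond, both drawn double, drop to single bonds.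

The forecaster reasoned that the acetyl group would spread the negative charge of N8 into its carbonyl and leave a softened end. It argued that the difluoromethyl group would pull electron density from N9 and make that end the more electrophilic one. The filled orbital of the alkene was thought to have its larger coefficient on C1. The methyl group on C4 should support any positive charge developing there. The forecaster concluded that the alkene would donate into the nitrogen chain with C1 reaching for N9. It expected N9-C1 to be the shorter forming bond at the transition state and N8-C4 to be noticeably longer. The forecaster expected a central transition state. It judged the azimine reactive and the alkene unactivated, and it expected these two traits to fix the height of the barrier above the complex.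

In the calculation, the path has a single stage. The optimised saddle point has an N9-C1 distance of 2.20 Å at the transition state. The forecast of 2.15 Å for N9-C1 was 0.05 Å too short, which counts as a hit. Across the ring, the other new bond comes out at an N8-C4 distance of 2.17 Å. The forecast of 2.35 Å for N8-C4 was 0.18 Å too long. The finished ring then has an N9-C1 distance of 1.46 Å at the product end of the path and an N8-C4 distance of 1.48 Å.

How far have the bonds come by the saddle point? The bond orders are of Wiberg's kind, in the IAO basis and the charges are IAO charges, at B3LYP-D3(BJ)/def2-SVP. The two new bonds carry N9-C1 with a bond order of 0.34 at the transition state and N8-C4 with a bond order of 0.33. The bonds of the nitrogen chain and the alkene stand at N9-N2 with a bond order of 1.26, N8-N2 with a bond order of 1.28 and C1-C4 with a bond order of 1.53. N8-C4 and N9-C1 are about equally far along at the transition state, and on average the two forming bonds stand at 35% of their change in bond order at the transition state. As to the place of the saddle point on the path, the blind forecast that the transition state would be central does not hold: this is an early transition state.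

The frontier orbitals come next. Partner A has the HOMO of partner A at -7.2 eV at B3LYP-D3(BJ)/def2-SVP and the LUMO of partner A at -2.2 eV at B3LYP-D3(BJ)/def2-SVP. Partner B has the HOMO of partner B at -7.0 eV at B3LYP-D3(BJ)/def2-SVP and the LUMO of partner B at 0.4 eV at B3LYP-D3(BJ)/def2-SVP. The gap from the HOMO of partner B to the LUMO of partner A at B3LYP-D3(BJ)/def2-SVP, 4.8 eV, is smaller than the gap from the HOMO of partner A to the LUMO of partner B at B3LYP-D3(BJ)/def2-SVP, 7.6 eV. The charges of the two partners are next. Partner B has given up 0.11 e of charge at the transition state, and partner A has taken up 0.11 e of charge at the transition state.

Energy enters now. Here the level is ωB97M-V/def2-TZVP//B3LYP-D3(BJ)/def2-SVP in the gas phase, energies are told in free energy (harmonic, 1 M) and a barrier is measured from the complex of the two partners, save where something else is named. This step's numbers are for its endo transition state. For the whole step, the calculation arrives at a reaction energy of -33.9 kcal/mol between the minima at the two ends of the path, in free energy (harmonic, 1 M) at ωB97M-V/def2-TZVP//B3LYP-D3(BJ)/def2-SVP in the gas phase. Reaching the saddle point requires each partner to change shape. The electronic distortion energy of partner A at B3LYP-D3(BJ)/def2-SVP in the gas phase, 15.7 kcal/mol, is larger than that of partner B, 6.4 kcal/mol.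

What remains is the barrier in free energy. One set of structures, the saddle point and the minima on both sides as optimised at B3LYP-D3(BJ)/def2-SVP, gives a barrier in free energy (harmonic, 1 M) above the complex of the two partners in the gas phase of 18.0 kcal/mol at B3LYP-D3(BJ)/def2-SVP, 21.5 kcal/mol at B3LYP/6-31G(d), 20.7 kcal/mol at B3LYP-D3(BJ)/def2-TZVP, 24.0 kcal/mol at ωB97X-D/def2-TZVP and 22.9 kcal/mol at ωB97M-V/def2-TZVP. The blind forecast of 23.5 kcal/mol for the barrier in free energy (harmonic, 1 M) above the complex of the two partners at ωB97M-V/def2-TZVP//B3LYP-D3(BJ)/def2-SVP in the gas phase was 0.6 kcal/mol too high, which counts as a hit.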